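`[CH2:5]=[NH+:3][CH2-:7].c1coc([C:4]#[CH:9])n1>>c1coc([C:4]2=[CH:9][CH2:5][NH:3][CH2:7]2)n1`

`[CH2:5]=[NH+:3][CH2-:7].Fc1c(F)c(F)c([C:4]#[CH:9])c(F)c1F>>Fc1c(F)c(F)c([C:4]2=[CH:9][CH2:5][NH:3][CH2:7]2)c(F)c1F`

The two reactions shown share their class: either one, taken from left to right as drawn, is a 1,3-dipolar cycloaddition of an azomethine ylide to an alkyne.

Start with what the two reactions share. The left-hand side of each holds the same azomethine ylide, a chain of three heavy atoms: C5 is a methylene end double-bonded to N3, N3 bears one hydrogen and a formal plus charge, and C7 is a methylene end with a formal minus charge, singly bonded to N3. Beside it stands a terminal alkyne with its triple bond between C4 and C9; C9 carries a hydrogen and C4 carries the group. The right-hand side of each is one neutral molecule built on a five-membered ring of N3, C5, C9, C4 and C7.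

Two new bonds close that ring: C5-C9 forms, and C7-C4 forms. The double bond between C5 and N3 is gone, as C5-N3 drops to a single bond. The triple bond is gone too, as C9-C4 drops to a double bond. The formal charges on N3 and C7 are gone as well.

One group separates the two reactions. The oxazol-2-yl member has an oxazol-2-yl ring on C4, joined through the ring carbon that lies between nitrogen and oxygen. The pentafluorophenyl member has a pentafluorophenyl ring on C4. On the left-hand side the group sits directly on an alkyne carbon, an atom whose bonds change. On the right-hand side it sits on that same atom, now a ring carbon with its double bond to C9 and a single bond to C7.

One definition serves both members: right-hand side less left-hand side, taken between the separate, relaxed molecules of the two sides; what is compared throughout is the electronic reaction energy at B3LYP-D3(BJ)/def2-SVP; the same structures, those optimised in the gas phase, are used in both media; a difference of 1.0 kcal/mol or less is too close to call; above that, the lower reaction energy is the more negative or less positive one.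

Taken in the gas phase, the reaction energy is -89.4 kcal/mol in the oxazol-2-yl member's case and -85.2 kcal/mol in the pentafluorophenyl member's: a difference of 4.2 kcal/mol, and the oxazol-2-yl member lies lower.

In a conductor-like polarizable continuum model of toluene the reaction energy of the oxazol-2-yl member is -87.6 kcal/mol and that of the pentafluorophenyl member -83.2 kcal/mol: the oxazol-2-yl member is lower in reaction energy by 4.4 kcal/mol.

The pentafluorophenyl member's reaction energy less the oxazol-2-yl member's equals the energy of an exchange on paper, in which the pentafluorophenyl member's reaction runs forwards and the oxazol-2-yl member's backwards.

The oxazol-2-yl member's reaction energy shifts by +1.8 kcal/mol between the gas phase and the conductor-like model of toluene; the pentafluorophenyl member's shifts by +2.0 kcal/mol; the difference reads +4.2 kcal/mol in the gas phase and +4.4 kcal/mol in the conductor-like model of toluene and so changes by 0.2 kcal/mol.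

For 545 pairs from 374 reactions of the class, the median shift of a reaction energy is 2.3 kcal/mol in size, the median change of a difference 0.4 kcal/mol; eight in ten differences change by 0.8 kcal/mol or less; 468 pairs can be ranked in the gas phase, and in the conductor-like model of toluene the ranking is unchanged in 462, reversed in none and lost, as too close, in 6; this pair was itself counted.

In the case of one more pair from this class, estimate the difference in the conductor-like model of toluene by the one in the gas phase; eight times out of ten the two lie within 0.8 kcal/mol; the ranking is kept in 462 of 468 ranked pairs; for a single reaction energy the median shift is 2.3 kcal/mol, two times the difference's 0.4 kcal/mol or more; the counts compare one setting with the other and give no verdict on the continuum model.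

Carried over unchanged, this pair's difference would be off by 0.2 kcal/mol, within the 0.8 kcal/mol allowed; the oxazol-2-yl member stays the lower member, in the gas phase and in the conductor-like model of toluene.

How often such an estimate holds was counted on some computed cases of the class; for further cases it may hold less often.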